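`C[SiH2:5][CH2:7]/[CH:1]=[CH:4]/F>>C[SiH2:5][C@@H:4](F)[CH:1]=[CH2:7]`

`C[SiH2:5][CH2:7]/[CH:1]=[CH:4]/c1ccc(F)cc1>>C[SiH2:5][C@H:4](c1ccc(F)cc1)[CH:1]=[CH2:7]`

Read from left to right, both reactions drawn here are of one class: each is a 1,3-silyl shift of an allylsilane.

What stays the same in both: the reactant has a three-carbon chain, C7, C1 and C4, with silicon Si5 on the end carbon C7. Si5 carries one methyl group and two hydrogens, and it keeps all three in the product. C7 starts as a methylene carbon, while C1 and C4 are the two ends of the drawn double bond, each with one hydrogen.

The bond changes as drawn are shared by both reactions. Si5-C4 forms and Si5-C7 breaks, so silicon ends up at the opposite end of the chain. Within the chain, C1-C4 drops to a single bond and C7-C1 rises to a double bond.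

The one changed group sits on C4, the atom that takes the new bond to silicon. In the fluoro member it is a fluorine atom bonded straight to C4. In the 4-fluorophenyl member it is a benzene ring attached to C4 through one ring carbon, with a fluorine para to that attachment.

Each product has a terminal vinyl group, made of C1 and C7, attached to C4 through C1. C4 now holds Si5, one hydrogen, that vinyl group and the fluoro or 4-fluorophenyl group. Those are four different substituents, so C4 is a stereocentre.

Every barrier below is an electronic energy in the gas phase; both members' barriers are counted from the reactant at its lowest located minimum; at 1.0 kcal/mol or less a gap counts as too close to call; the energies at both levels rest on the geometries optimised at B3LYP-D3(BJ)/def2-SVP.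

The fluoro member's barrier stands at 51.4 kcal/mol and the 4-fluorophenyl member's at 45.3 kcal/mol at M06-2X/def2-TZVP; the gap is 6.1 kcal/mol, and the lower barrier is the 4-fluorophenyl member's.

For the fluoro member the barrier at ωB97M-V/def2-TZVP is 52.5 kcal/mol, for the 4-fluorophenyl member it is 47.1 kcal/mol, a gap of 5.4 kcal/mol with the 4-fluorophenyl member as the lower.

Going from M06-2X/def2-TZVP to ωB97M-V/def2-TZVP, the barrier of the fluoro member moves by +1.1 kcal/mol, that of the 4-fluorophenyl member by +1.8 kcal/mol: the gap (the 4-fluorophenyl member's barrier less the fluoro member's) goes from -6.1 kcal/mol to -5.4 kcal/mol and so moves by 0.7 kcal/mol.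

For the 257 pairs counted in this class, which 198 reactions make up, barriers move by 1.4 kcal/mol in the median, gaps by 0.2 kcal/mol, each taken without its sign; in eight of ten pairs the gap moves by 0.6 kcal/mol at most; the order that is called at M06-2X/def2-TZVP, in 161 pairs, stands at ωB97M-V/def2-TZVP in 148, is turned round in none and is too close to call in 13; this pair is one of those counted.

Turning to a further pair of the class, the gap at M06-2X/def2-TZVP stands for the gap at ωB97M-V/def2-TZVP, give or take 0.6 kcal/mol in eight cases of ten; against a gap's 0.2 kcal/mol, a barrier's own median move is 1.4 kcal/mol: twice as much or more; the 0.6 kcal/mol comes from the spread of the gaps' moves and says nothing of the error of either level.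

This pair's gap moves by 0.7 kcal/mol, beyond the allowance of 0.6 kcal/mol; and the order stands: the lower barrier is the 4-fluorophenyl member's at M06-2X/def2-TZVP and at ωB97M-V/def2-TZVP.

How often such an estimate holds was counted on some computed cases of the class; for further cases it may hold less often.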